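What am I looking at? `[O:1]=[CH2:6].C=[N:2][CH3:4]>>C=[N:2][CH2:6][O:1][CH3:4]` is the first reaction, and `C[N:5](C)[C@H:8](N)/[CH:12]=[CH:7]\O>>C[N:5](C)[C@H:7](O)/[CH:12]=[CH:8]/N` is the second reaction. I read each drawing atom by atom. I commit to the bond changes, and then I ask about energies.

I start with the first reaction. Two molecules go in. One is formaldehyde, `[O:1]=[CH2:6]`: the oxygen O1 is doubly bonded to the carbon C6, and C6 bears two hydrogens besides. The other is an imine, `C=[N:2][CH3:4]`: the nitrogen N2 has a double bond to an unlabelled methylene carbon and a single bond to the methyl carbon C4. The product is one molecule, `C=[N:2][CH2:6][O:1][CH3:4]`. I trace the chain in it. N2 still holds its double bond to the methylene carbon. Its single bond now goes to C6. C6 goes on to O1, and O1 ends at the methyl carbon C4. I write down the changes. C6-N2 forms. C4-O1 forms. C4-N2 breaks. C6-O1 drops to a single bond. Two bonds form and one breaks. In effect, formaldehyde has slipped in between the nitrogen and its methyl group. The carbonyl group is gone, and an ether link stands in its place. The methyl group moves whole, with its three hydrogens, from N2 to O1. The reacting atoms N2, C6, O1 and C4 form a ring of four atoms at the transition state. How high is this barrier in each kind of energy?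

The level is ωB97M-V/def2-TZVP on geometries from B3LYP-D3(BJ)/def2-SVP in the gas phase throughout; the first reaction's barriers are counted from the separated molecules, the second's from the minimum at the reactant end of the path. Temperature 298.15 K; zero-point and thermal terms from the frequencies at B3LYP-D3(BJ)/def2-SVP. The first reaction's barrier in kcal/mol: electronic energy 62.9; with zero-point energy 64.8; enthalpy 63.6; free energy (harmonic, 1 atm) 75.5; free energy (low modes after Grimme, 1 M) 73.6.

Now the second reaction. One molecule goes in, `C[N:5](C)[C@H:8](N)/[CH:12]=[CH:7]\O`. Its centre is the carbon C8, which bears four different things: the dimethylamino nitrogen N5, a free amino group, a hydrogen, and the alkene carbon C12. C12 is doubly bonded to C7, and C7 bears a hydroxyl group. I have an enol at one end of a three-carbon chain and a carbon with two nitrogens at the other end. The product is `C[N:5](C)[C@H:7](O)/[CH:12]=[CH:8]/N`. N5, with both of its methyl groups, is now bonded to C7. C7 keeps its hydroxyl group and is now the stereocentre. C8 keeps its amino group and is now an alkene carbon. I write down the changes. N5-C7 forms. C8-N5 breaks. C7-C12 drops to a single bond. C8-C12 rises to a double bond. One bond forms and one breaks. The enol is gone, and an enamine stands at the opposite end of the chain. The marks at the double bond differ between the two sides of the arrow as well. The reacting atoms N5, C8, C12 and C7 form a ring of four atoms at the transition state. The product is an isomer of what went in. What does this barrier come to in the same five kinds of energy?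

The barrier of the second reaction, kind by kind, in kcal/mol: 62.7 (electronic energy), 60.1 (with zero-point energy), 60.1 (enthalpy), 60.4 (free energy, harmonic, 1 atm), 60.4 (free energy, low modes after Grimme, 1 M).

I set the two drawings side by side. In both, a nitrogen gives up a single bond to carbon and a new carbon-nitrogen bond appears. In both, the reacting atoms form a ring of four atoms at the transition state. In both, a double bond of the start is drawn single at the end. They also differ in several ways. The first reaction has an oxygen among its reacting atoms and makes a carbon-oxygen bond. The second reaction keeps its oxygen outside, in a hydroxyl group. In the first reaction a methyl group migrates. In the second reaction a dimethylamino group migrates, and a new double bond is drawn. On the count of molecules, two molecules go into the first reaction, one into the second reaction; in neither is a hydrogen among the atoms whose bonds form or break.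

What does zero-point energy do to each barrier? In the calculation, adding zero-point energy moves the second reaction's barrier by -2.6 kcal/mol and the first reaction's by +1.9 kcal/mol: the second reaction's step is the lower by 4.5 kcal/mol. Which step of the walk moves each barrier most? The step that moves the barrier most is the entropy term in the first reaction (+11.9 kcal/mol) and zero-point energy in the second (-2.6 kcal/mol). Next I look at the step that brings in entropy. Here from enthalpy to free energy (harmonic, 1 atm) the first reaction's barrier shifts by +11.9 kcal/mol and the second reaction's by +0.3 kcal/mol; 11.6 kcal/mol lies between the two steps, and the higher one is the first reaction's. What does the change of standard state do?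

From 1 atm to 1 M: the first reaction's free-energy barrier, in which two molecules become one saddle point, falls by 1.9 kcal/mol at 298.15 K (RT ln 24.46); the second reaction's, in which one species goes in, stays as it is.

Where do the two barriers stand at the start and at the end of the walk? The computed result is that the two barriers, within 1.0 kcal/mol of each other in electronic energy, lie 13.2 kcal/mol apart in free energy (low modes after Grimme, 1 M), the first reaction's the higher. Does this pair stand alone? As in 100 of 100 pairs of this kind, the reaction from two molecules has the higher step from enthalpy to free energy. Two molecules that move and turn freely become one structure at the saddle point; motions of whole molecules become vibrations, entropy is lost, and at 298.15 K that loss raises the free-energy barrier.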